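As someone who makes molecules, I start with what sits where in `C[C:7](=[CH2:8])[C:1](Cl)=[CH2:9].FC[CH:3]=[O:4]>>C[C:7]1=[C:1](Cl)[CH2:9][C@@H:3](CF)[O:4][CH2:8]1`. The diene carries a chlorine on C1 and a methyl group on C7, and these two inner carbons stand between the methylene ends C8 and C9. Neither methylene end has a substituent of its own. In the aldehyde partner, C3 bears a hydrogen and a fluoromethyl group and is double-bonded to O4, so the fluoromethyl group stands directly on a reacting atom.

As drawn, from left to right, this step is a hetero-Diels-Alder reaction of a diene with a heterodienophile.

Two bonds form, C9-C3 and C8-O4. C9 is the neighbour of the chlorine-bearing carbon, and C8 is the neighbour of the methyl-bearing carbon. In the same step, C3-O4 drops to a single bond, C9-C1 and C7-C8 drop to single bonds, and C1-C7 rises to a double bond. The product is a six-membered ring made of C7, C1, C9, C3, O4 and C8. The transition state is endo, and at this saddle point the reacting atoms form a ring of six atoms.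

The saddle point and the minima on both sides were optimised at B3LYP-D3(BJ)/def2-SVP, and every other level here is a single point on those geometries. How high is the barrier for this step? What is the reaction energy? And how far do those numbers differ from level to level?

The setting, unless another is named: electronic energy, B3LYP-D3(BJ)/def2-SVP, the gas phase, with a barrier measured from the separated molecules.

For the geometry's own level, the calculation gives a 14.4 kcal/mol barrier at B3LYP-D3(BJ)/def2-SVP in the gas phase, in electronic energy, above the separated molecules. The two sides of the step are separated by a -33.3 kcal/mol reaction energy at B3LYP-D3(BJ)/def2-SVP in the gas phase, in electronic energy, between the separate, relaxed molecules of the two sides.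

Now keep the structures and change the level. Next comes a 21.8 kcal/mol barrier at B3LYP/6-31G(d)//B3LYP-D3(BJ)/def2-SVP in the gas phase, in electronic energy, above the separated molecules. The same single points yield a -28.0 kcal/mol reaction energy at B3LYP/6-31G(d)//B3LYP-D3(BJ)/def2-SVP in the gas phase, in electronic energy, between the separate, relaxed molecules of the two sides. In electronic energy in the gas phase, the change from B3LYP-D3(BJ)/def2-SVP to B3LYP/6-31G(d)//B3LYP-D3(BJ)/def2-SVP raises the barrier, counted from the separated molecules, by 7.4 kcal/mol.

The remaining level is M06-2X/def2-TZVP. On these structures, the step has a 21.2 kcal/mol barrier at M06-2X/def2-TZVP//B3LYP-D3(BJ)/def2-SVP in the gas phase, in electronic energy, above the separated molecules. For the overall change, the result is a -33.2 kcal/mol reaction energy at M06-2X/def2-TZVP//B3LYP-D3(BJ)/def2-SVP in the gas phase, in electronic energy, between the separate, relaxed molecules of the two sides. In electronic energy in the gas phase, the change from B3LYP-D3(BJ)/def2-SVP to M06-2X/def2-TZVP//B3LYP-D3(BJ)/def2-SVP raises the barrier, counted from the separated molecules, by 6.8 kcal/mol.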